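`CO[C:7]1=[CH:2][C:4](=O)[C@@H:9]1Oc1ccccc1`

Start from the drawing. The four-membered ring has its carbonyl at C4, a methoxy group on C7 and a phenoxy group on C9, and C9 also holds a hydrogen. C2 sits between C4 and C7 and carries one hydrogen. The step as drawn is `CO[C:7]1=[CH:2][C:4](=O)[C@@H:9]1Oc1ccccc1>>CO/[C:7]([CH:2]=[C:4]=O)=[CH:9]\Oc1ccccc1`. C4-C9 breaks, C4-C2 rises to a double bond, C7-C9 rises to a double bond, and C2-C7 drops to a single bond. The step drawn here, read from left to right, is an electrocyclic ring opening of a cyclobutenone to a vinylketene.

The forecaster reasoned that the oxygen on C9 would feed a lone pair into the developing pi system. It expected that help to bring the barrier noticeably below that of a bare cyclobutenone. The methoxy group on C7 was thought to do little to the barrier. The forecaster expected the gain from opening the ring to be largely offset by turning a ketone into a ketene. It thought the two oxygen groups should push the balance a little toward the open form. The forecaster concluded that the opening should be slightly uphill in electronic energy.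

Now, how high is the saddle point? What follows is electronic energy at ωB97M-V/def2-TZVP on geometries from B3LYP-D3(BJ)/def2-SVP in the gas phase wherever nothing else is named, with each barrier counted from the reactant at its lowest located minimum. The calculation gives a barrier in electronic energy above the reactant at its lowest located minimum at ωB97M-V/def2-TZVP//B3LYP-D3(BJ)/def2-SVP in the gas phase that comes to 25.6 kcal/mol. As to that climb, the blind forecast of 25.0 kcal/mol for the barrier in electronic energy above the reactant at its lowest located minimum at ωB97M-V/def2-TZVP//B3LYP-D3(BJ)/def2-SVP in the gas phase lies 0.6 kcal/mol under the calculated value and counts as a hit.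

Next, the kinds of energy. Zero-point energy brings a barrier in electronic energy with zero-point energy above the reactant at its lowest located minimum at ωB97M-V/def2-TZVP//B3LYP-D3(BJ)/def2-SVP in the gas phase that comes to 23.8 kcal/mol. Enthalpy comes with a barrier in enthalpy above the reactant at its lowest located minimum at ωB97M-V/def2-TZVP//B3LYP-D3(BJ)/def2-SVP in the gas phase that comes to 23.9 kcal/mol. The harmonic treatment of free energy yields a barrier in free energy (harmonic, 1 atm) above the reactant at its lowest located minimum at ωB97M-V/def2-TZVP//B3LYP-D3(BJ)/def2-SVP in the gas phase that comes to 23.6 kcal/mol.

The treatment of low modes after Grimme gives each vibration an entropy between that of a harmonic oscillator and that of a free rotor, closer to the rotor the softer the vibration, while zero-point energy and enthalpy stay harmonic. That treatment yields a barrier in free energy (low modes after Grimme, 1 atm) above the reactant at its lowest located minimum at ωB97M-V/def2-TZVP//B3LYP-D3(BJ)/def2-SVP in the gas phase that comes to 23.8 kcal/mol. The other standard state comes with a barrier in free energy (harmonic, 1 M) above the reactant at its lowest located minimum at ωB97M-V/def2-TZVP//B3LYP-D3(BJ)/def2-SVP in the gas phase that comes to 23.6 kcal/mol and a barrier in free energy (low modes after Grimme, 1 M) above the reactant at its lowest located minimum at ωB97M-V/def2-TZVP//B3LYP-D3(BJ)/def2-SVP in the gas phase that comes to 23.8 kcal/mol.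

Then the levels, all on one set of structures: on the geometries optimised at B3LYP-D3(BJ)/def2-SVP, the saddle point's and those of the minima on both sides, the barrier in electronic energy above the reactant at its lowest located minimum in the gas phase comes to 21.6 kcal/mol at B3LYP-D3(BJ)/def2-SVP, 20.6 kcal/mol at B3LYP-D3(BJ)/def2-TZVP, 24.6 kcal/mol at PBE0-D3(BJ)/def2-SVP and 25.6 kcal/mol at ωB97M-V/def2-TZVP. For the basis set, in electronic energy in the gas phase, the change from B3LYP-D3(BJ)/def2-SVP to B3LYP-D3(BJ)/def2-TZVP//B3LYP-D3(BJ)/def2-SVP moves the barrier, counted from the reactant at its lowest located minimum, by 0.9 kcal/mol, which counts as about the same. For the functional, in electronic energy in the gas phase, the change from B3LYP-D3(BJ)/def2-SVP to PBE0-D3(BJ)/def2-SVP//B3LYP-D3(BJ)/def2-SVP raises the barrier, counted from the reactant at its lowest located minimum, by 3.1 kcal/mol.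

Solvent goes last. With acetonitrile as the medium, going from the gas phase to a conductor-like polarizable continuum model of acetonitrile at B3LYP-D3(BJ)/def2-SVP, in electronic energy, raises the barrier, counted from the reactant at its lowest located minimum, by 3.3 kcal/mol. Likewise, going from the gas phase to the SMD (solvation model based on density) continuum model of acetonitrile at B3LYP-D3(BJ)/def2-SVP, in electronic energy, raises the barrier, counted from the reactant at its lowest located minimum, by 3.8 kcal/mol. Toluene is the second solvent, and here going from the gas phase to a conductor-like polarizable continuum model of toluene at B3LYP-D3(BJ)/def2-SVP, in electronic energy, raises the barrier, counted from the reactant at its lowest located minimum, by 1.8 kcal/mol. Its companion entry is this: going from the gas phase to the SMD (solvation model based on density) continuum model of toluene at B3LYP-D3(BJ)/def2-SVP, in electronic energy, raises the barrier, counted from the reactant at its lowest located minimum, by 2.2 kcal/mol.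

Where does the step lead? The path closes with a reaction energy of 6.1 kcal/mol in electronic energy between the minima at the two ends of the path at B3LYP-D3(BJ)/def2-SVP in the gas phase. The calculation finds a reaction energy of 7.7 kcal/mol in electronic energy between the minima at the two ends of the path at ωB97M-V/def2-TZVP//B3LYP-D3(BJ)/def2-SVP in the gas phase. Next comes a reaction energy of 6.4 kcal/mol in electronic energy between the separate, relaxed molecules of the two sides at ωB97M-V/def2-TZVP//B3LYP-D3(BJ)/def2-SVP in the gas phase. The blind forecast of 3.0 kcal/mol for the reaction energy in electronic energy between the separate, relaxed molecules of the two sides at ωB97M-V/def2-TZVP//B3LYP-D3(BJ)/def2-SVP in the gas phase lies 3.4 kcal/mol under the calculated value.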